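`CCC/[CH:9]=[CH:5]/[CH2:7][O:2][CH:8]=[CH2:4]>>CCC[C@@H:9]([CH2:4][CH:8]=[O:2])[CH:5]=[CH2:7]`

`N#CC/[CH:9]=[CH:5]/[CH2:7][O:2][CH:8]=[CH2:4]>>N#CC[C@@H:9]([CH2:4][CH:8]=[O:2])[CH:5]=[CH2:7]`

As drawn, from left to right, either reaction is a Claisen-type [3,3]-sigmatropic rearrangement of an allyl vinyl or allyl aryl ether, sulfide or amine.

The single change between the two structures is the group on C9: a propyl group in the propyl member, a cyanomethyl group in the cyanomethyl member. C9 is an atom that gains a bond, and the varied group sits directly on it. Each reactant is an allyl vinyl ether: O2 joins C7, the allyl methylene carbon, to C8 of the vinyl unit, whose methylene end is C4, and C7 is bonded to C5, which is double-bonded to C9. In both members the C4-C9 bond forms and the O2-C7 bond breaks. C8-O2 rises to a double bond, C7-C5 rises to a double bond, C4-C8 drops to a single bond and C5-C9 drops to a single bond. Each product is an aldehyde: C8 carries O2 and is linked through C4 to C9, and C9 bears the vinyl group of C5 and C7 along with the varied group.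

The geometries come from B3LYP-D3(BJ)/def2-SVP for both levels; which barrier is the lower is said only for gaps over 1.0 kcal/mol; both members' barriers are counted from the reactant at its lowest located minimum; every barrier below is an electronic energy in the gas phase. The barriers at B3LYP-D3(BJ)/def2-SVP are 28.5 kcal/mol for the propyl member and 29.4 kcal/mol for the cyanomethyl member; the gap, 0.9 kcal/mol, is too close to call. At ωB97M-V/def2-TZVP, the propyl member has a barrier of 33.1 kcal/mol and the cyanomethyl member one of 34.5 kcal/mol: the propyl member has the lower one, by 1.4 kcal/mol. Between B3LYP-D3(BJ)/def2-SVP and ωB97M-V/def2-TZVP the two barriers move by +4.6 kcal/mol (the propyl member) and +5.1 kcal/mol (the cyanomethyl member); the gap, the cyanomethyl member's barrier less the propyl member's, goes from +0.9 kcal/mol to +1.4 kcal/mol: a move of 0.5 kcal/mol. Among 1,459 counted pairs that 1,490 reactions of the class form, the same change of level moves a barrier by 6.2 kcal/mol in the median and a pair's gap by 0.5 kcal/mol, sizes without sign; eight of ten gaps move by 1.1 kcal/mol or less; among the 841 pairs with a called gap at B3LYP-D3(BJ)/def2-SVP the order is the same at ωB97M-V/def2-TZVP for 701, the other way round for 2 and too close to call for 138; this pair is among those counted. As for a further pair of this class, take the gap at B3LYP-D3(BJ)/def2-SVP as the estimate of the gap at ωB97M-V/def2-TZVP, usually to within 1.1 kcal/mol; the barriers themselves move at least twice as far: 6.2 kcal/mol in the median against 0.5 kcal/mol; what is counted is how the change of level carries through a pair, not the error of either level. This pair's own move of the gap, 0.5 kcal/mol, lies within the 1.1 kcal/mol of eight in ten; and an order that cannot be called at B3LYP-D3(BJ)/def2-SVP is called at ωB97M-V/def2-TZVP: the lower barrier is the propyl member's.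

How often such an estimate holds was counted on some computed cases of the class; for further cases it may hold less often.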